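`C[C:5](=O)[O:4]/[C:9](C)=[CH:8]\[C:6](C)=[N:1]\C(F)(F)F`

Let us start with the one thing we change between the two structures: the group on N1. On the left of the board we draw `C[C:5](=O)[O:4]/[C:9](C)=[CH:8]\[C:6](C)=[N:1]\C(F)(F)F`, with a trifluoromethyl group on N1, and on the right `C/[N:1]=[C:6](C)/[CH:8]=[C:9](/C)[O:4][C:5](C)=O`, with a methyl group there. Nothing else differs. In both, N1-C5 forms and O4-C5 breaks, taking the acetyl group from oxygen to nitrogen. Along the chain, C6-C8 rises to a double bond, C9-O4 rises to a double bond, N1-C6 drops to a single bond and C8-C9 drops to a single bond. The group we vary sits directly on N1, an atom that gains a bond. What happens to the barrier when we swap it? What does each transition state look like, and where does each step end?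

Before we put numbers on the board, one convention: barriers are counted from the reactant at its lowest located minimum; unless something else is named they are given in electronic energy, in the gas phase, at ωB97M-V/def2-TZVP//B3LYP-D3(BJ)/def2-SVP. In the calculation, going from the trifluoromethyl member to the methyl member lowers the barrier in electronic energy above the reactant at its lowest located minimum at ωB97M-V/def2-TZVP//B3LYP-D3(BJ)/def2-SVP in the gas phase by 8.0 kcal/mol, from 16.0 kcal/mol to 8.0 kcal/mol.

Now the transition states, and we begin at the atom that carries the varied group. What does the forming bond look like in each member? N1-C5 at the transition state of the trifluoromethyl member, 1.86 Å, and that bond at the transition state of the methyl member, 1.87 Å, are about the same. We take that as it stands and turn to the bond that breaks. How long has it become? O4-C5 at the transition state of the trifluoromethyl member, 1.74 Å, is longer than that bond at the transition state of the methyl member, 1.54 Å. We also want the progress of these two bonds, and bond orders are Wiberg bond orders in the IAO basis, at B3LYP-D3(BJ)/def2-SVP. How far have they come? The mean share of their change in bond order that the two forming and breaking bonds have made at the transition state of the trifluoromethyl member, 47%, is larger than that at the transition state of the methyl member, 33%. How evenly do they change? The calculation sets a synchronicity of 0.92 at the transition state of the trifluoromethyl member beside a synchronicity of 0.87 at the transition state of the methyl member. Placing each transition state on its path, the transition state of the trifluoromethyl member is central, and the transition state of the methyl member is early.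

Where does each step end? The reaction energy in electronic energy between the separate, relaxed molecules of the two sides at ωB97M-V/def2-TZVP//B3LYP-D3(BJ)/def2-SVP in the gas phase for the trifluoromethyl member, -1.6 kcal/mol, is higher than that for the methyl member, -9.6 kcal/mol. For the barriers once again, the barrier in electronic energy above the reactant at its lowest located minimum at B3LYP-D3(BJ)/def2-SVP in the gas phase for the trifluoromethyl member, 12.5 kcal/mol, is higher than that for the methyl member, 5.9 kcal/mol. Does the O4-C5 distance at the transition state go along with the barrier here? In this pair the lower barrier in electronic energy above the reactant at its lowest located minimum at ωB97M-V/def2-TZVP//B3LYP-D3(BJ)/def2-SVP in the gas phase goes with the shorter O4-C5 distance at the transition state.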